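Start with what sits on the reacting atoms in the reaction as drawn: `C=C/[CH:4]=[N+:9](/C)[O-:8].CC(=O)[C:5]#[CH:1]>>C=C[C@@H:4]1[N:9](C)[O:8][CH:1]=[C:5]1C(C)=O`. As drawn, from left to right, this step is a 1,3-dipolar cycloaddition of a nitrone to an alkyne.

What do you see in the nitrone? C4 carries a vinyl group and one hydrogen and is double-bonded to N9. N9 carries a methyl group and the positive formal charge, and O8 carries the negative formal charge. And in the alkyne? C5 carries an acetyl group, while C1 is the terminal carbon, with one hydrogen. Which bonds change? You draw C4-C5 as a new bond, and O8-C1 forms as well. C4-N9 drops to a single bond, and C5-C1, a triple bond in the alkyne, is a double bond in the product. What do you have at the end? You have a five-membered ring of C4, C5, C1, O8 and N9, with no formal charge on N9 or O8. C4 is a stereocentre in the product, with its configuration as drawn.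

All barriers rest on electronic energies from B3LYP-D3(BJ)/def2-SVP; a solvent model enters by single points alone, on the geometries optimised in the gas phase; every barrier is taken from the separated molecules. For this step a barrier of 3.9 kcal/mol in the gas phase stands beside one of 5.5 kcal/mol in a conductor-like polarizable continuum model of toluene; that makes a shift of +1.6 kcal/mol. Looking at all 474 counted steps of this class, the shift of the barrier has +2.1 kcal/mol as its median and +1.3 kcal/mol to +2.7 kcal/mol as the span of eight in ten; this step, itself counted, lies within that span. Should a further step of the class come up, the barrier in the gas phase plus 2.1 kcal/mol serves as the estimate of the one in the conductor-like model of toluene, the margin being 0.8 kcal/mol, the farthest that the span runs from its median; no error of a continuum model is in that margin, only the spread of the shift. With this step's own numbers the rule reads 3.9 kcal/mol plus 2.1 kcal/mol, or 6.0 kcal/mol; computed in the conductor-like model of toluene, the barrier is 5.5 kcal/mol, a distance of 0.5 kcal/mol, inside the margin; the barrier in the gas phase, left as it is, lies 1.6 kcal/mol from the value computed in the conductor-like model of toluene.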